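Let us begin with the groups around the ring in the reaction as drawn, `Clc1cccc([C:1]2=[C:8](Cl)[C:2](=[O:4])[C:7](=[O:9])[O:10]2)c1>>[O+:9]#[C-:7].Clc1cccc([C:1](=[O:10])[C:8](Cl)=[C:2]=[O:4])c1`. The ring has five atoms: C1, C8, C2, C7 and O10. C1 carries the chlorinated aryl ring and is joined to the ring oxygen O10. C8 carries a chlorine and is joined to C1 by a double bond. C2 and C7 sit next to each other, and each carries a carbonyl oxygen, O4 on C2 and O9 on C7. C7 is thus a carbonyl carbon with two ring neighbours, O10 and C2. O10-C7 is the ester-type bond of the ring, and C7-C2 joins two carbonyl carbons.

As drawn, from left to right, this step is a loss of carbon monoxide from a furan-2,3-dione to an alpha-oxoketene.

On the right of the arrow, C7 and O9 stand alone as carbon monoxide, and C7-O9 rises to a triple bond. Both ring bonds to C7 break, O10-C7 and C7-C2. C1 now holds O10 as a ketone carbonyl, so O10-C1 rises to a double bond and C8-C1 drops to a single bond. C2-C8 rises to a double bond, and C2 is the ketene carbon, bonded to C8 and O4. The aryl ring stays on C1, and the chlorine stays on C8.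

What can we say with only the drawing in front of us? Let us hear how a forecaster reasoned from these structures alone. The forecaster pictured O10 as part of an enol ester conjugated with C1, C8 and the aryl ring. The forecaster reasoned that O10 could collapse onto C1 to form the aryl ketone carbonyl, and it concluded that this pull should loosen O10-C7 first. It reasoned that C7-C2 should wait until O10 had departed and C2 had started to bend toward linearity. The forecaster expected a central transition state with O10-C7 largely broken and C7-C2 only partly stretched. It expected C7-C2 to snap beyond the barrier with the carbon monoxide fragment leaving, and the path should then show two stages. The forecaster judged carbon monoxide a poor leaving fragment from this conjugated ring. It argued that breaking the ester bond should cost more than the conjugation would give back. It inferred a value for the barrier from that balance.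

Now we walk along the path from the reactant end, and we keep our eyes on the two bonds that hold C7 in the ring. Energies are given in electronic energy at B3LYP-D3(BJ)/def2-SVP in the gas phase, unless something else is named, and a barrier is counted from the minimum at the reactant end of the path. By bond order is meant the Wiberg bond order in the IAO basis, by charge the IAO charge.

On the climb we stop and look at those two bonds: at 24% of the stretch of the path in which the bonds change the electronic energy at B3LYP-D3(BJ)/def2-SVP in the gas phase is 24.9 kcal/mol above the minimum at the reactant end of the path, with O10-C7 at 1.82 Å (bond order 0.50), C7-C2 at 1.74 Å (0.72).

What do we look at next? We go to the top of the barrier. Where does it lie? The transition state lies at 55% of the stretch of the path in which the bonds change. At that spot we read the same two ring bonds again: at 55% of the stretch of the path in which the bonds change the electronic energy at B3LYP-D3(BJ)/def2-SVP in the gas phase is 34.9 kcal/mol above the minimum at the reactant end of the path, with O10-C7 at 2.16 Å (bond order 0.19), C7-C2 at 2.15 Å (0.30). At 55% of that stretch the path is not yet at its end: the energy there lies 9.4 kcal/mol above the minimum at the product end of the path. The calculation gives a reaction energy in electronic energy between the minima at the two ends of the path at B3LYP-D3(BJ)/def2-SVP in the gas phase that comes to 25.5 kcal/mol.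

How high is the top of the barrier? The climb comes out as a 34.9 kcal/mol barrier in electronic energy above the minimum at the reactant end of the path at B3LYP-D3(BJ)/def2-SVP in the gas phase. Beside it stands a 32.6 kcal/mol barrier in electronic energy above the minimum at the reactant end of the path at ωB97M-V/def2-TZVP//B3LYP-D3(BJ)/def2-SVP in the gas phase. For the height, the blind forecast of 30.0 kcal/mol for the barrier in electronic energy above the minimum at the reactant end of the path at B3LYP-D3(BJ)/def2-SVP in the gas phase was 4.9 kcal/mol too low.

Now the timing of the two bonds on C7. As to their sequence, the blind forecast that O10-C7 would change before C7-C2 along the path holds: along the path C7-C2 lags behind O10-C7. O10-C7 is half changed at 24% of the stretch of the path in which the bonds change, and C7-C2 is half changed at 44% of that stretch. The guess that C7-C2 would snap beyond the barrier does not hold: that bond is already half changed before the transition state. O10-C7 is further along than C7-C2 at the transition state.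

How does the saddle point sit between the two ends of the path? The blind forecast that the transition state would be central does not hold: judged by how far the bond changes have come, the transition state is late. And how many stages does the path have? The forecast that the path would run in two stages does not hold: the path runs in one stage. This step's reaction energy is better taken from ωB97M-V/def2-TZVP, which on the same geometries gives +18.0 kcal/mol.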